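`N#Cc1cccc(S[C:9]([O:8][CH2:6][CH:1]=[CH2:7])=[S:4])c1`

The central carbon C9 of `N#Cc1cccc(S[C:9]([O:8][CH2:6][CH:1]=[CH2:7])=[S:4])c1` has three neighbours: S4, O8 and a second sulfur atom. S4 is joined to C9 by a double bond and is bound to nothing else. O8 links C9 to an allyl chain, which runs from the methylene carbon C6 on O8 to the alkene carbon C1 and then to the terminal methylene carbon C7, with the double bond between C1 and C7. The allyl chain bears no further group. The third neighbour of C9 is a sulfur atom that leads to a benzene ring, and this ring has a cyano group meta to that sulfur.

The allyl chain moves from oxygen to sulfur, and its far end becomes the point of attachment. S4-C7 forms and O8-C6 breaks in the same step. The atoms S4, C9, O8, C6, C1 and C7 make up a ring of six atoms at the transition state. Around C9, C9-O8 rises to a double bond and S4-C9 drops to a single bond. In the chain, C6-C1 rises to a double bond and C1-C7 drops to a single bond. What is new in `N#Cc1cccc(S[C:9](=[O:8])[S:4][CH2:7][CH:1]=[CH2:6])c1` is a carbonyl group at C9, a sulfur S4 that bears the allyl chain through C7, and a terminal alkene carbon C6.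

Of this reaction's class 33 reactions are computed by us and summarised on a card (the numbers of one class's reactions, counted together); each is, as drawn, a [3,3] rearrangement of an O-allylic thiono compound to the S-allylic thiolo compound, drawn as one step; without exception they start from an O-allyl xanthate whose allyl part bears no group; the card takes, of each reaction, the path that passes through a boat-shaped saddle point. The level is ωB97M-V/def2-TZVP//B3LYP-D3(BJ)/def2-SVP in the gas phase, the energies are electronic, and a barrier counts from the minimum at the reactant end of the path. 30.0 kcal/mol is the card's median barrier, and 27.8 kcal/mol to 31.2 kcal/mol holds eight of ten of its barriers. Tried on its own members, each left out in turn, the median of the others misses the calculated barrier by 1.2 kcal/mol on the mean; 85% of these estimates lie within two kcal/mol. Left out in its turn, this reaction is given 29.7 kcal/mol. Calculated, this reaction's barrier is 30.1 kcal/mol. That lies inside the span of the card's middle eight tenths. The estimate stands 0.4 kcal/mol too low, which is smaller than the 1.2 kcal/mol that the card errs by on the mean. At the saddle point, the card has S4-C7 between 2.58 Å and 2.69 Å in eight of ten reactions and estimates 2.61 Å; calculated: 2.60 Å; the card has O8-C6 between 1.90 Å and 1.93 Å in eight of ten reactions and estimates 1.91 Å; calculated: 1.90 Å.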